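Drawn as `COC[C:8](/[CH:4]=[CH:3]\[CH:6]=[CH2:7])=[CH2:9]>>COC[C:8]1=[CH:4][CH:3]=[CH:6][CH2:7][CH2:9]1`, the open chain has two bare methylene ends, C7 and C9, and it carries a methoxymethyl group on C8, next to C9. C6 stands next to C7 at the other end. The product is a six-membered ring.

Reading the two sides against each other, C7-C9 forms. C6-C3 and C4-C8 each rise to a double bond, and C7-C6, C3-C4 and C8-C9 each drop to a single bond.

The step drawn here, read from left to right, is a 6 pi electrocyclic ring closure.

What should the methoxymethyl group do to the closure? The forecaster reasoned that this arm was neither conjugated with the pi system nor attached at a terminus of the triene. It expected no penalty from the two unsubstituted ends as they closed. The barrier should then lie close to that of the parent triene closure. For the reaction energy, the forecaster reasoned that a pi bond would become a sigma bond, and that lost conjugation would offset some of the gain. The balance should favour the product.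

How high is the climb? Unless something else is named, barriers are counted from the reactant at its lowest located minimum and given in electronic energy, in the gas phase, at ωB97M-V/def2-TZVP//B3LYP-D3(BJ)/def2-SVP. The calculation finds a 26.9 kcal/mol barrier in electronic energy above the reactant at its lowest located minimum at ωB97M-V/def2-TZVP//B3LYP-D3(BJ)/def2-SVP in the gas phase. The blind forecast of 30.0 kcal/mol for the barrier in electronic energy above the reactant at its lowest located minimum at ωB97M-V/def2-TZVP//B3LYP-D3(BJ)/def2-SVP in the gas phase proved 3.1 kcal/mol too high.

What happens when the bare electronic energy gives way to other kinds of energy? Zero-point energy comes first, and the step carries a 26.4 kcal/mol barrier in electronic energy with zero-point energy above the reactant at its lowest located minimum at ωB97M-V/def2-TZVP//B3LYP-D3(BJ)/def2-SVP in the gas phase.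

The enthalpy of activation is the heat taken up at constant pressure in bringing a mole of reactant to the saddle point. For this closure that quantity appears as a 25.8 kcal/mol barrier in enthalpy above the reactant at its lowest located minimum at ωB97M-V/def2-TZVP//B3LYP-D3(BJ)/def2-SVP in the gas phase. Going from electronic energy to enthalpy at B3LYP-D3(BJ)/def2-SVP in the gas phase lowers the barrier, counted from the reactant at its lowest located minimum, by 1.1 kcal/mol.

Free energy comes next, with a 27.1 kcal/mol barrier in free energy (harmonic, 1 atm) above the reactant at its lowest located minimum at ωB97M-V/def2-TZVP//B3LYP-D3(BJ)/def2-SVP in the gas phase. Going from electronic energy to free energy (harmonic, 1 atm) at B3LYP-D3(BJ)/def2-SVP in the gas phase moves the barrier, counted from the reactant at its lowest located minimum, by 0.2 kcal/mol: the two values count as about the same. The low modes after Grimme give a 27.1 kcal/mol barrier in free energy (low modes after Grimme, 1 atm) above the reactant at its lowest located minimum at ωB97M-V/def2-TZVP//B3LYP-D3(BJ)/def2-SVP in the gas phase. The other standard state brings a 27.1 kcal/mol barrier in free energy (harmonic, 1 M) above the reactant at its lowest located minimum at ωB97M-V/def2-TZVP//B3LYP-D3(BJ)/def2-SVP in the gas phase, and with the low modes after Grimme it brings a 27.1 kcal/mol barrier in free energy (low modes after Grimme, 1 M) above the reactant at its lowest located minimum at ωB97M-V/def2-TZVP//B3LYP-D3(BJ)/def2-SVP in the gas phase.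

From where is the climb counted? Every value so far starts from the reactant at its lowest located minimum. The minimum at the reactant end of the path is a starting point of its own, and from there the calculation arrives at a 22.1 kcal/mol barrier in electronic energy above the minimum at the reactant end of the path at ωB97M-V/def2-TZVP//B3LYP-D3(BJ)/def2-SVP in the gas phase.

Where does the step lead? The closure has a reaction energy of -23.3 kcal/mol in electronic energy between the reactant and the product, each at its lowest located minimum at ωB97M-V/def2-TZVP//B3LYP-D3(BJ)/def2-SVP in the gas phase. The blind forecast of -14.0 kcal/mol for the reaction energy in electronic energy between the reactant and the product, each at its lowest located minimum at ωB97M-V/def2-TZVP//B3LYP-D3(BJ)/def2-SVP in the gas phase proved 9.3 kcal/mol too high. The path has a reaction energy of -26.8 kcal/mol in electronic energy between the minima at the two ends of the path at ωB97M-V/def2-TZVP//B3LYP-D3(BJ)/def2-SVP in the gas phase. Its two ends also give a reaction energy of -25.7 kcal/mol in electronic energy between the minima at the two ends of the path at B3LYP-D3(BJ)/def2-SVP in the gas phase.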